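How high is the barrier for moving the acetyl group in this molecule, and how far does that number differ from one level of theory to another?

Start with the drawing: `C[C:2](=O)[O:6]/[CH:5]=[CH:9]\[CH:4]=[N:8]\c1ccccc1>>C[C:2](=O)[N:8](c1ccccc1)/[CH:4]=[CH:9]\[CH:5]=[O:6]`. On the left, the acetyl group sits on O6 through its carbon C2, and O6 sits on C5. C5 is double-bonded to C9, C9 is joined to C4, and C4 is double-bonded to N8, which carries the phenyl group. On the right, N8 carries both C2 and the phenyl group, and O6 is double-bonded to C5.

The step drawn here, read from left to right, is a 1,5-shift of an acyl group from oxygen to nitrogen.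

Reading the two sides against each other, N8-C2 forms and O6-C2 breaks. C4-C9 and C5-O6 each rise to a double bond, while N8-C4 and C9-C5 each drop to a single bond. The saddle point and the minima on both sides were optimised at B3LYP-D3(BJ)/def2-SVP, and every other level here is a single point on those structures.

So two questions are open. How high is the barrier, and which sign does the reaction energy take? Barriers are counted from the reactant at its lowest located minimum; unless something else is named they are given in electronic energy, in the gas phase, at B3LYP-D3(BJ)/def2-SVP.

For this step the calculation finds a barrier of 12.9 kcal/mol in electronic energy above the reactant at its lowest located minimum at B3LYP-D3(BJ)/def2-SVP in the gas phase. Beside it stands a reaction energy in electronic energy between the separate, relaxed molecules of the two sides at B3LYP-D3(BJ)/def2-SVP in the gas phase that comes to -2.5 kcal/mol.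

What happens at B3LYP/def2-SVP? This level gives a barrier of 17.6 kcal/mol in electronic energy above the reactant at its lowest located minimum at B3LYP/def2-SVP//B3LYP-D3(BJ)/def2-SVP in the gas phase. With it comes a reaction energy in electronic energy between the separate, relaxed molecules of the two sides at B3LYP/def2-SVP//B3LYP-D3(BJ)/def2-SVP in the gas phase that comes to 2.6 kcal/mol. At B3LYP-D3(BJ)/def2-SVP, in electronic energy, the D3(BJ) dispersion term lowers the barrier, counted from the reactant at its lowest located minimum, by 4.7 kcal/mol.

Now take PBE0-D3(BJ)/def2-SVP. Here the step has a barrier of 12.1 kcal/mol in electronic energy above the reactant at its lowest located minimum at PBE0-D3(BJ)/def2-SVP//B3LYP-D3(BJ)/def2-SVP in the gas phase. Its counterpart is a reaction energy in electronic energy between the separate, relaxed molecules of the two sides at PBE0-D3(BJ)/def2-SVP//B3LYP-D3(BJ)/def2-SVP in the gas phase that comes to -2.9 kcal/mol. Set against B3LYP-D3(BJ)/def2-SVP, PBE0-D3(BJ)/def2-SVP//B3LYP-D3(BJ)/def2-SVP moves the barrier, counted from the reactant at its lowest located minimum, by 0.7 kcal/mol, which counts as about the same, both in electronic energy in the gas phase.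

And with the basis set of PBE0-D3(BJ)/def2-TZVP? The step then shows a barrier of 14.3 kcal/mol in electronic energy above the reactant at its lowest located minimum at PBE0-D3(BJ)/def2-TZVP//B3LYP-D3(BJ)/def2-SVP in the gas phase. Next to it is a reaction energy in electronic energy between the separate, relaxed molecules of the two sides at PBE0-D3(BJ)/def2-TZVP//B3LYP-D3(BJ)/def2-SVP in the gas phase that comes to -1.9 kcal/mol. Set against B3LYP-D3(BJ)/def2-SVP, PBE0-D3(BJ)/def2-TZVP//B3LYP-D3(BJ)/def2-SVP raises the barrier, counted from the reactant at its lowest located minimum, by 1.4 kcal/mol, both in electronic energy in the gas phase.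

Two levels remain. The first, M06-2X/6-311+G(d,p), yields a barrier of 15.9 kcal/mol in electronic energy above the reactant at its lowest located minimum at M06-2X/6-311+G(d,p)//B3LYP-D3(BJ)/def2-SVP in the gas phase. Alongside stands a reaction energy in electronic energy between the separate, relaxed molecules of the two sides at M06-2X/6-311+G(d,p)//B3LYP-D3(BJ)/def2-SVP in the gas phase that comes to -1.6 kcal/mol. Set against B3LYP-D3(BJ)/def2-SVP, M06-2X/6-311+G(d,p)//B3LYP-D3(BJ)/def2-SVP raises the barrier, counted from the reactant at its lowest located minimum, by 3.1 kcal/mol, both in electronic energy in the gas phase.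

The second, ωB97X-D/def2-TZVP, has a barrier of 16.3 kcal/mol in electronic energy above the reactant at its lowest located minimum at ωB97X-D/def2-TZVP//B3LYP-D3(BJ)/def2-SVP in the gas phase. With that barrier goes a reaction energy in electronic energy between the separate, relaxed molecules of the two sides at ωB97X-D/def2-TZVP//B3LYP-D3(BJ)/def2-SVP in the gas phase that comes to -3.0 kcal/mol. Set against B3LYP-D3(BJ)/def2-SVP, ωB97X-D/def2-TZVP//B3LYP-D3(BJ)/def2-SVP raises the barrier, counted from the reactant at its lowest located minimum, by 3.4 kcal/mol, both in electronic energy in the gas phase.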